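Look first at the reacting atoms as drawn in `CC(C)(C)[CH:2]=[N+:9]=[N-:5].c1coc([C:1]#[CH:8])c1>>CC(C)(C)[C@@H:2]1[N:9]=[N:5][CH:8]=[C:1]1c1ccco1`. C2 carries a tert-butyl group and a hydrogen, and it is bonded to N9, the middle nitrogen of the chain, with N5 at the end. C1 carries a furan ring, and C8, its partner in the triple bond, carries a hydrogen.

As drawn, from left to right, this step is a 1,3-dipolar cycloaddition of a diazo compound to an alkyne.

Which atoms meet? The product shows C2-C1 and N5-C8 as the two new bonds, and C2, N9, N5, C8 and C1 make up its ring of five atoms.

So what is the barrier of this step? You can ask that in several ways: which kind of energy, which level, which medium? Let us fix our home ground. Energies are given in electronic energy at ωB97M-V/def2-TZVP//B3LYP-D3(BJ)/def2-SVP in the gas phase and a barrier is counted from the separated molecules, unless something else is named. Your starting point on that ground is an 11.5 kcal/mol barrier at ωB97M-V/def2-TZVP//B3LYP-D3(BJ)/def2-SVP in the gas phase, in electronic energy, above the separated molecules.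

Now walk through the kinds of energy. With zero-point energy you have a 12.7 kcal/mol barrier at ωB97M-V/def2-TZVP//B3LYP-D3(BJ)/def2-SVP in the gas phase, in electronic energy with zero-point energy, above the separated molecules. What is the enthalpy of activation? It is the heat content of the saddle point minus that of the separated reactants, with vibrations and thermal motion included. For this step the calculation has a 12.1 kcal/mol barrier at ωB97M-V/def2-TZVP//B3LYP-D3(BJ)/def2-SVP in the gas phase, in enthalpy, above the separated molecules.

And free energy? Here you meet a 26.2 kcal/mol barrier at ωB97M-V/def2-TZVP//B3LYP-D3(BJ)/def2-SVP in the gas phase, in free energy (harmonic, 1 atm), above the separated molecules. Treat the low modes after Grimme and you get a 26.6 kcal/mol barrier at ωB97M-V/def2-TZVP//B3LYP-D3(BJ)/def2-SVP in the gas phase, in free energy (low modes after Grimme, 1 atm), above the separated molecules. Then switch the standard state: the harmonic treatment gives a 24.3 kcal/mol barrier at ωB97M-V/def2-TZVP//B3LYP-D3(BJ)/def2-SVP in the gas phase, in free energy (harmonic, 1 M), above the separated molecules, and the Grimme treatment gives a 24.7 kcal/mol barrier at ωB97M-V/def2-TZVP//B3LYP-D3(BJ)/def2-SVP in the gas phase, in free energy (low modes after Grimme, 1 M), above the separated molecules.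

What about the method? Go back to the bare electronic energy. Level after level on the same structures (the saddle point and the minima on both sides, from B3LYP-D3(BJ)/def2-SVP), the barrier in electronic energy above the separated molecules in the gas phase reads 8.3 kcal/mol at B3LYP-D3(BJ)/def2-SVP, 9.4 kcal/mol at M06-2X/6-31G(d), 10.1 kcal/mol at PBE0-D3(BJ)/def2-TZVP and 11.5 kcal/mol at ωB97M-V/def2-TZVP. Take each against the level of the geometry. With B3LYP-D3(BJ)/def2-SVP as the reference, M06-2X/6-31G(d)//B3LYP-D3(BJ)/def2-SVP gives a barrier, counted from the separated molecules, that is 1.1 kcal/mol higher, in electronic energy in the gas phase. In the same way, with B3LYP-D3(BJ)/def2-SVP as the reference, PBE0-D3(BJ)/def2-TZVP//B3LYP-D3(BJ)/def2-SVP gives a barrier, counted from the separated molecules, that is 1.8 kcal/mol higher, in electronic energy in the gas phase.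

What happens once you surround the molecules with a continuum? Take the first solvent. Going from the gas phase to a conductor-like polarizable continuum model of acetonitrile at B3LYP-D3(BJ)/def2-SVP, in electronic energy, raises the barrier, counted from the separated molecules, by 1.9 kcal/mol, and going from the gas phase to the SMD (solvation model based on density) continuum model of acetonitrile at B3LYP-D3(BJ)/def2-SVP, in electronic energy, raises the barrier, counted from the separated molecules, by 1.6 kcal/mol. Now the second solvent. Going from the gas phase to a conductor-like polarizable continuum model of toluene at B3LYP-D3(BJ)/def2-SVP, in electronic energy, raises the barrier, counted from the separated molecules, by 1.1 kcal/mol, and going from the gas phase to the SMD (solvation model based on density) continuum model of toluene at B3LYP-D3(BJ)/def2-SVP, in electronic energy, raises the barrier, counted from the separated molecules, by 1.2 kcal/mol.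

Where does the step lead, once you are past the saddle point? The step has a reaction energy of -55.1 kcal/mol at ωB97M-V/def2-TZVP//B3LYP-D3(BJ)/def2-SVP in the gas phase, in electronic energy, between the minima at the two ends of the path. The calculation also shows a reaction energy of -52.1 kcal/mol at B3LYP-D3(BJ)/def2-SVP in the gas phase, in electronic energy, between the minima at the two ends of the path.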